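`CCC/[CH:1]=[N+:8]1/CCC(=O)[N-:7]1.[CH2:5]=[O:2]`

Two bonds have to be made, C1-C5 and N7-O2, in `CCC/[CH:1]=[N+:8]1/CCC(=O)[N-:7]1.[CH2:5]=[O:2]>>CCC[C@H:1]1[N:8]2CCC(=O)[N:7]2[O:2][CH2:5]1`. No bond is drawn as breaking. C1-N8 drops to a single bond. C5-O2 drops to a single bond.

I read the left side atom by atom. C1 carries the propyl chain and a hydrogen, and it is double-bonded to N8. N8 has the formal plus charge. N7 is bonded to N8 and has the formal minus charge. Both nitrogens stand in a five-membered ring, with two methylene groups and a carbonyl carbon completing it. The partner is formaldehyde, with C5 double-bonded to O2. Now the right side. C1 is joined to C5, and N7 is joined to O2, so a new five-membered ring closes through C1, C5, O2, N7 and N8. The old ring stays. The two rings share both nitrogens, and the formal charges are gone. The step drawn here, read from left to right, is a 1,3-dipolar cycloaddition of an azomethine imine to a carbonyl group. This way round is one of two ways in which these two partners could add; calculation alone does not settle which way such partners take in an experiment.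

I stay with the step as drawn. The energy is what the drawing leaves open, so I write down my questions. How high is the saddle point between these two sides? What reaction energy goes with it? How far do those numbers differ from level to level?

The saddle point and the minima on both sides were optimised at B3LYP-D3(BJ)/def2-SVP. Every other level here is a single point on those structures. From here on, unless the sentence names something else, read every energy as electronic energy at B3LYP-D3(BJ)/def2-SVP in the gas phase and every barrier as measured from the separated molecules.

I begin where the structures were found. The calculation arrives at a barrier of 14.5 kcal/mol at B3LYP-D3(BJ)/def2-SVP in the gas phase, in electronic energy, above the separated molecules. Beside it stands a reaction energy of 9.4 kcal/mol at B3LYP-D3(BJ)/def2-SVP in the gas phase, in electronic energy, between the separate, relaxed molecules of the two sides.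

Now I keep the structures and change the level. I take ωB97X-D/def2-SVP next, because its name carries the basis set of the geometry's level. What does it give? Here I get a barrier of 15.5 kcal/mol at ωB97X-D/def2-SVP//B3LYP-D3(BJ)/def2-SVP in the gas phase, in electronic energy, above the separated molecules. With it comes a reaction energy of 3.2 kcal/mol at ωB97X-D/def2-SVP//B3LYP-D3(BJ)/def2-SVP in the gas phase, in electronic energy, between the separate, relaxed molecules of the two sides. Set against B3LYP-D3(BJ)/def2-SVP, ωB97X-D/def2-SVP//B3LYP-D3(BJ)/def2-SVP moves the barrier, counted from the separated molecules, by 1.0 kcal/mol: the two values count as about the same; both barriers are in electronic energy in the gas phase.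

On to the next name. What does this one give? I note a barrier of 17.9 kcal/mol at ωB97M-V/def2-TZVP//B3LYP-D3(BJ)/def2-SVP in the gas phase, in electronic energy, above the separated molecules. Alongside stands a reaction energy of 5.4 kcal/mol at ωB97M-V/def2-TZVP//B3LYP-D3(BJ)/def2-SVP in the gas phase, in electronic energy, between the separate, relaxed molecules of the two sides. Set against B3LYP-D3(BJ)/def2-SVP, ωB97M-V/def2-TZVP//B3LYP-D3(BJ)/def2-SVP raises the barrier, counted from the separated molecules, by 3.4 kcal/mol; both barriers are in electronic energy in the gas phase.

One name remains, and I ask it the same two questions. The calculation has a barrier of 15.7 kcal/mol at M06-2X/6-31G(d)//B3LYP-D3(BJ)/def2-SVP in the gas phase, in electronic energy, above the separated molecules. Next to that comes a reaction energy of 1.9 kcal/mol at M06-2X/6-31G(d)//B3LYP-D3(BJ)/def2-SVP in the gas phase, in electronic energy, between the separate, relaxed molecules of the two sides. Set against B3LYP-D3(BJ)/def2-SVP, M06-2X/6-31G(d)//B3LYP-D3(BJ)/def2-SVP raises the barrier, counted from the separated molecules, by 1.2 kcal/mol; both barriers are in electronic energy in the gas phase.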